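How hard is this step for the two molecules in the drawing, and how far can we reason it through from the structures?

Let us read the drawing first: `c1(C(C)=O)ccc(cc1)N1C[C@@H:5](OC1=O)CCl.O=C1c2c(cccc2)C(=O)[N:9]1[O:2]>>c1cc(C(=O)C)ccc1N1C(=O)O[C:5](CCl)C1.c1c2C([N:9](C(c2ccc1)=O)[OH:2])=O`. In the substrate, C5 carries H5 and a chloromethyl group. Its other neighbours are the ring oxygen of the cyclic carbamate and the ring methylene, and the ring nitrogen carries an acetylphenyl group. In the phthalimide oxyl, the radical oxygen O2 is bonded to N9, which stands between two carbonyl groups. Comparing the two sides, C5-H5 breaks and H5-O2 forms.

The reaction is a hydrogen atom transfer to the phthalimide N-oxyl radical.

Now for what the structures alone suggest. The forecaster had the structures, the bonds that change, the method and what was asked, and no number. The forecaster reasoned that the oxygen next to C5 would help the developing radical only weakly, since its lone pair would be delocalised into the carbamate carbonyl. It reasoned that the chloromethyl group would withdraw electron density and leave C5-H5 electron-poor, a polar mismatch with an electrophilic oxyl radical. The forecaster expected the new H5-O2 bond to be weaker than the C5-H5 bond, and it judged the step to be endothermic. It concluded that these factors would raise the barrier. The forecaster expected a somewhat late transition state for an uphill step, with H5-O2 shorter than a stretched C5-H5.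

Let us look at the geometry. The optimised transition state has H5-O2 at 1.19 Å and C5-H5 at 1.35 Å. For scale, the computation finds C5-H5 at 1.09 Å at the path's reactant end and H5-O2 measuring 0.97 Å at the product end of the path. The bond from O2 to N9 shows N9-O2 at 1.25 Å at the path's reactant end, N9-O2 measuring 1.33 Å at the saddle and N9-O2 measuring 1.37 Å at the end of the path. On the oxygen side, the blind guess of 1.21 Å for H5-O2 in the transition state lay 0.02 Å too long. The forecast of 1.32 Å for C5-H5 turned out 0.03 Å too short.

So how high is the barrier? The zero is the partners' complex, with gas-phase electronic energy. Both energies and geometries are those of OrbMol v2, a neural network potential. The potential was trained to match ωB97M-V/def2-TZVPD. A small network trained on related steps at the potential's target DFT level corrected each electronic energy. This step has to clear a 30.6 kcal/mol barrier. The blind guess of 17.0 kcal/mol for the barrier came out 13.6 kcal/mol too low. And the products? The calculation assigns them an energy of reaction of 16.3 kcal/mol, between the path's two minima, where the products remain together as one complex. The start is one located arrangement of the partners, in one conformer, which need not be the lowest. Electronic energies contain no zero-point energy, and a hydrogen moves in this step.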